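In `CC(=O)N(C)[C:2]([CH2:6][CH2:3][CH:5]=[CH2:8])=[CH2:1]>>CC(=O)N(C)[C:2](=[CH2:6])[CH2:1][CH2:8][CH:5]=[CH2:3]` the group on the reacting atoms is an amide: C2 carries the nitrogen, which also bears a methyl group and an acetyl group. The step drawn here, read from left to right, is a Cope rearrangement. Nothing but hydrogen sits on C1, C3, C5, C6 or C8 beyond the bonds of the chain itself. The reactant is an open chain of six reacting carbons with a double bond at each end. C1 is a methylene end, double-bonded to C2. C2 is bonded onward to C6, C6 to C3, and C3 to C5; C6 and C3 are both plain methylene carbons. C5 bears one hydrogen and is double-bonded to C8, the second methylene end. Across the step, C8-C1 forms between the two methylene ends, and C3-C6 breaks in the middle of the chain. C5-C3 rises to a double bond, and so does C6-C2. C8-C5 drops to a single bond, and so does C2-C1. At the saddle point the six reacting atoms form a ring with a boat shape. The product, `C=CCCC(=C)N(C)C(C)=O`, is the same molecule as the reactant with the labels moved: its chain runs C6, C2, C1, C8, C5, C3, the amide nitrogen stays on C2, and C6 and C3 are now the methylene ends. On geometries from B3LYP-D3(BJ)/def2-SVP throughout: electronic energies in the gas phase, with barriers from the reactant at its lowest located minimum. This step's barrier reads 43.2 kcal/mol at B3LYP/def2-SVP and 39.6 kcal/mol at B3LYP-D3(BJ)/def2-SVP, a move by -3.6 kcal/mol. For that change the class's median is -2.6 kcal/mol over 506 steps computed alike; eight of ten lie between -5.0 kcal/mol and -1.6 kcal/mol; this step lies inside that span. Add the class's median to a barrier at B3LYP/def2-SVP: in eight of ten or more of these steps the sum lay within 2.4 kcal/mol of the barrier at B3LYP-D3(BJ)/def2-SVP; on a next step of the class allow for as much. Held against this step: the sum, 40.6 kcal/mol, lies 1.0 kcal/mol from the barrier at B3LYP-D3(BJ)/def2-SVP, 39.6 kcal/mol: inside the allowance.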